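`CCC(C)(C)[C:8]#[CH:3].C[S:1][OH:6]>>CCC(C)(C)[C:8](=[CH2:3])[S@:1](C)=[O:6]`

`CC(C)([N+](=O)[O-])[C:8]#[CH:3].C[S:1][OH:6]>>CC(C)([N+](=O)[O-])[C:8](=[CH2:3])[S@@:1](C)=[O:6]`

One class holds both reactions shown: taken from left to right as drawn, either one is a syn addition of a sulfenic acid to an alkyne over five centres, giving the vinyl sulfoxide.

One group separates the two structures: the ethyl member has an ethyl group where the nitro member has a nitro group. Left-hand side, in both members: two molecules. One is a terminal alkyne, with C3, which bears a hydrogen, triply bonded to C8. The other is the sulfenic acid, where S1 carries a methyl group and O6, and O6 carries H6. Right-hand side: one molecule, the vinyl sulfoxide. C3 is now a methylene end, holding the former H6 beside its original hydrogen, and C8 carries S1. New on the right are C3-H6 and C8-S1. Gone is O6-H6. C3-C8 is triple on the left and double on the right, and the sulfur-oxygen bond is drawn single on the left and double on the right. Now the changed group. It stands on the carbon bonded to C8: the ethyl group through its own carbon, the nitro group through its nitrogen. One atom lies between the group and C8, on both sides of both reactions. The group stands on no atom whose bonds change.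

In the solvent model no structure is relaxed again: reactants and products stand as optimised in the gas phase; only the medium changes; the reaction energies stay electronic and at B3LYP-D3(BJ)/def2-SVP; either member's reaction energy is a difference between the separate, relaxed molecules of the two sides: right-hand side less left-hand side; reaction energies are ranked with their signs, the more negative being the lower, and not ranked at 1.0 kcal/mol or less apart.

In the gas phase the reaction energy of the ethyl member is -24.9 kcal/mol and that of the nitro member -28.5 kcal/mol: a difference of 3.6 kcal/mol, and the nitro member lies lower.

Taken in a conductor-like polarizable continuum model of toluene, the reaction energy is -24.5 kcal/mol in the ethyl member's case and -27.6 kcal/mol in the nitro member's, so that the nitro member lies 3.1 kcal/mol lower.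

Subtracting the ethyl member's reaction energy from the nitro member's gives the energy of a formal exchange: the nitro member's reaction forwards, the ethyl member's backwards.

As the medium changes, the ethyl member's reaction energy shifts by +0.4 kcal/mol, the nitro member's by +0.9 kcal/mol; the difference reads -3.6 kcal/mol in the gas phase and -3.1 kcal/mol in the conductor-like model of toluene and so changes by 0.5 kcal/mol.

For this class the count runs over 217 pairs, which draw on 172 reactions: one reaction energy shifts by 0.5 kcal/mol and a pair's difference by 0.3 kcal/mol (median sizes); in eight pairs out of ten the difference changes by 0.5 kcal/mol at most; a lower member can be named in the gas phase in 144 pairs: in the conductor-like model of toluene the same member is lower in 137, the other in none, and the call is too close in 7; this pair is part of that count.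

For one more pair from the class, carry the difference in the gas phase over unchanged; eight times out of ten the difference in the conductor-like model of toluene lies within 0.5 kcal/mol of that; of the 144 ranked pairs the ranking survives in 137; single reaction energies are shifted more, but less than twice as much: 0.5 kcal/mol against 0.3 kcal/mol in the median; what is measured is the change of medium, not the error of the continuum model.

The rule, applied to this pair, misses by 0.5 kcal/mol, within the 0.5 kcal/mol allowed; the nitro member stays the lower member, in the gas phase and in the conductor-like model of toluene.

How often such an estimate holds was counted on some computed cases of the class; for further cases it may hold less often.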